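Start with what is drawn: `COC[C@H:5](C)[OH:3].COC[N:4]=[CH2:7]>>COC[C:5](C)=[O:3].COC[NH:4][CH3:7]`. C5 carries a methyl group, a methoxymethyl group, the hydroxyl oxygen O3 and the hydrogen H5. N4 carries a methoxymethyl group of its own and is double-bonded to C7, a methylene end.

The step drawn here, read from left to right, is an uncatalysed transfer of two hydrogens from an alcohol to an imine.

What has to change? H5 leaves C5 for C7, and H3 leaves O3 for N4. Two bonds form, H5-C7 and H3-N4, and two break, H5-C5 and O3-H3. As drawn, C5-O3 rises to a double bond and C7-N4 drops to a single bond.

The saddle point and the minima on both sides were optimised at B3LYP-D3(BJ)/def2-SVP. A sceptic has two questions here. How high is the barrier, and how far does that figure differ from one level of theory to another? And what does the reaction energy come to at each level?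

Before any figure is trusted, its terms have to be settled: unless the sentence names something else, read every energy as electronic energy at B3LYP-D3(BJ)/def2-SVP in the gas phase and every barrier as measured from the separated molecules.

What does the geometry's own level say? The calculation finds a 17.7 kcal/mol barrier in electronic energy above the separated molecules at B3LYP-D3(BJ)/def2-SVP in the gas phase. For the two sides of the step, it has a -12.2 kcal/mol reaction energy in electronic energy between the separate, relaxed molecules of the two sides at B3LYP-D3(BJ)/def2-SVP in the gas phase.

Each further level is a single point on those optimised structures. The next level to test carries the basis set of the geometry's own level under another functional. What does it report? Here the step shows a 21.6 kcal/mol barrier in electronic energy above the separated molecules at ωB97X-D/def2-SVP//B3LYP-D3(BJ)/def2-SVP in the gas phase. Its two sides stand at a -13.3 kcal/mol reaction energy in electronic energy between the separate, relaxed molecules of the two sides at ωB97X-D/def2-SVP//B3LYP-D3(BJ)/def2-SVP in the gas phase. How large is the shift, and in which direction? Going from B3LYP-D3(BJ)/def2-SVP to ωB97X-D/def2-SVP//B3LYP-D3(BJ)/def2-SVP, in electronic energy in the gas phase, raises the barrier, counted from the separated molecules, by 3.9 kcal/mol.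

The remaining level differs from the geometry's own in both functional and basis set. What does this one report? The saddle point now comes out with a 28.8 kcal/mol barrier in electronic energy above the separated molecules at M06-2X/6-311+G(d,p)//B3LYP-D3(BJ)/def2-SVP in the gas phase. For the two sides, the computed value is a -9.6 kcal/mol reaction energy in electronic energy between the separate, relaxed molecules of the two sides at M06-2X/6-311+G(d,p)//B3LYP-D3(BJ)/def2-SVP in the gas phase. The same question about the shift applies once more. Going from B3LYP-D3(BJ)/def2-SVP to M06-2X/6-311+G(d,p)//B3LYP-D3(BJ)/def2-SVP, in electronic energy in the gas phase, raises the barrier, counted from the separated molecules, by 11.1 kcal/mol.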